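Two bonds have to be made in `C[C:6]([CH:1]=[CH2:9])=[CH2:2].N#C[C:8]#[C:3]C#N>>C[C:6]1=[CH:1][CH2:9][C:8](C#N)=[C:3](C#N)[CH2:2]1`: C9-C8 and C2-C3, and no bond has to be broken outright. As drawn, from left to right, this step is a Diels-Alder reaction with an alkyne as the dienophile.

The diene `[CH2:9]=[CH:1][C:6](=[CH2:2])C` is isoprene, a chain of four carbons running C9, C1, C6, C2, with double bonds C9-C1 and C6-C2 and a single bond C1-C6 between them. A methyl group stands on C6, C1 bears one hydrogen, and C9 and C2 are methylene ends with two hydrogens each. The alkyne `N#C[C:8]#[C:3]C#N` is dicyanoacetylene: C8 and C3 are joined by a triple bond, and each bears a cyano group, so neither alkyne carbon has a hydrogen.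

The methylene end C9 bonds to C8, and the methylene end C2 bonds to C3. As drawn, the two ends of the diene differ: C2 stands next to the carbon with the methyl group, and C9 next to the carbon with the hydrogen. The two alkyne carbons carry the same group, so the drawn structures lead to one product whichever way round the partners join.

Four bonds of the starting materials change their order as drawn. C9-C1 drops to a single bond, C6-C2 drops to a single bond, and C1-C6 rises to a double bond. C8-C3 goes from a triple bond to a double bond.

New in `C[C:6]1=[CH:1][CH2:9][C:8](C#N)=[C:3](C#N)[CH2:2]1` is a ring of six carbons. C9 and C2 are now ring methylene carbons, C8 and C3 each bear a cyano group on a ring double bond, and C1-C6 is the other ring double bond, with the methyl group on C6 and the hydrogen on C1.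

Counted from the separated molecules: electronic energies, gas phase, geometries from B3LYP-D3(BJ)/def2-SVP throughout. From B3LYP-D3(BJ)/def2-SVP to ωB97M-V/def2-TZVP this step's barrier goes from 10.8 kcal/mol to 15.3 kcal/mol: by +4.5 kcal/mol. Over 78 steps of the class, computed alike, that change has a median of +5.5 kcal/mol; its middle eight tenths run from +3.9 kcal/mol to +7.8 kcal/mol: this step lies inside that span. A next step of this class computed alike: its barrier at B3LYP-D3(BJ)/def2-SVP plus the class's median, give or take 2.3 kcal/mol, is what to expect at ωB97M-V/def2-TZVP: it held in eight of ten or more of these steps. For this step too the sum came within the allowance: 16.3 kcal/mol, 1.0 kcal/mol from its barrier at ωB97M-V/def2-TZVP.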